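In `C/[N:6]=[C:8](c1ccoc1)/[CH:3]=[C:7](/C)[O:2][C:1](C)=O>>C[N:6](/[C:8](c1ccoc1)=[CH:3]\[C:7](C)=[O:2])[C:1](C)=O`, N6-C1 forms. In the same step, O2-C1 breaks. As drawn, from left to right, this step is a 1,5-shift of an acyl group from oxygen to nitrogen.

The molecule on the left has two working ends on one open chain of five atoms: O2, C7, C3, C8 and N6. At the oxygen end is an enol ester. O2 is bonded to C7, which bears a methyl group and is double-bonded to C3, and O2 also holds the acetyl group through C1. C1 carries a methyl group and a carbonyl oxygen. At the nitrogen end is an imine: N6 bears a methyl group and is double-bonded to C8. C3 bears one hydrogen and links C7 to C8. C8 carries a furan ring, joined through a ring carbon that is not bonded to the ring oxygen.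

The molecule on the right is an isomer of the one on the left, with a ketone at one end and an amide at the other. O2 is the carbonyl oxygen of the ketone, and C7 has a methyl group as its other substituent. N6 is an amide nitrogen with three carbon partners and no hydrogen: its methyl group, C8 and C1.

C7-O2 rises to a double bond, and C3-C7 drops to a single bond. C8-C3 rises to a double bond, and N6-C8 drops to a single bond.

Each reaction energy is taken between the reactant and the product, each at its lowest located minimum; both levels are run on one set of geometries, from B3LYP-D3(BJ)/def2-SVP; electronic energies in the gas phase are used throughout. At B3LYP/def2-SVP this step's reaction energy is -12.6 kcal/mol; at B3LYP-D3(BJ)/def2-SVP it is -12.8 kcal/mol; the shift is -0.2 kcal/mol. For this class (156 counted steps), the median shift is -2.9 kcal/mol and eight of ten fall between -5.6 kcal/mol and -1.0 kcal/mol; this step, one of those counted, lies over that span. On a further step of the class, take 2.9 kcal/mol off its reaction energy at B3LYP/def2-SVP to estimate the one at B3LYP-D3(BJ)/def2-SVP; the margin is 2.7 kcal/mol, that span's farthest reach from its median; such a margin covers the move from one level to the other and says nothing of the error left at the second. Applied to this step, the rule turns -12.6 kcal/mol into -15.5 kcal/mol (less 2.9 kcal/mol); the value computed at B3LYP-D3(BJ)/def2-SVP is -12.8 kcal/mol, 2.7 kcal/mol away, inside the margin; since the margin is the span's longer side, a step beyond the end nearer the median can still lie inside it.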